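Which bonds have to be made and broken in `N#C[C:2]1=[CH:4]C[CH:6]=[CH:5]1.N#C[C:1]#[C:7]C#N>>N#C[C:2]1=[CH:5][C@@H:6]2C[C@H:4]1[C:1](C#N)=[C:7]2C#N`?

As drawn, from left to right, this step is a Diels-Alder reaction with an alkyne as the dienophile.

Two new bonds have to be made, C4-C1 and C6-C7, and none of the drawn bonds breaks. Four other bonds change their drawn order. C4-C2 drops to a single bond, C5-C6 drops to a single bond, and C2-C5 rises to a double bond. C1-C7 is a triple bond on the left of the arrow and a double bond on the right.

Which molecules carry these atoms? The left-hand molecule is a five-membered carbon ring with two double bonds, C4-C2 and C5-C6, joined through the single bond C2-C5. The fifth ring atom is a methylene carbon, which links C4 and C6. The four atoms C4, C2, C5 and C6 thus form an unbroken chain, with C4 and C6 at its two ends. The other molecule is an alkyne whose triple bond is C1-C7, and its two carbons are the atoms that meet those ends: C1 at C4, C7 at C6.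

What sits at the reacting atoms? C2 bears a cyano group and no hydrogen. C4, C5 and C6 bear one hydrogen each. C1 and C7 bear one cyano group each and no hydrogen.

What is new in the product? A six-membered ring of C1, C4, C2, C5, C6 and C7 has closed, and the methylene carbon now forms a one-atom bridge between C4 and C6. Each of C4 and C6 is now a stereocentre, drawn with its hydrogen, the bridge and a new bond to an alkene carbon.

On geometries from B3LYP-D3(BJ)/def2-SVP throughout: electronic energies in the gas phase, with barriers from the separated molecules.

This step's barrier is 19.0 kcal/mol at B3LYP/def2-SVP and 10.0 kcal/mol at B3LYP-D3(BJ)/def2-SVP: it moves by -9.0 kcal/mol.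

Over 78 steps of the class, computed alike, that change has a median of -8.5 kcal/mol; its middle eight tenths run from -9.8 kcal/mol to -7.3 kcal/mol: this step lies inside that span.

In eight of ten or more of these steps the class's median, added to the barrier at B3LYP/def2-SVP, gave the barrier at B3LYP-D3(BJ)/def2-SVP to within 1.3 kcal/mol: on a next step of the class computed alike allow for that much.

Tried on this step: 10.5 kcal/mol expected, 10.0 kcal/mol found at B3LYP-D3(BJ)/def2-SVP: off by 0.5 kcal/mol, inside the allowance.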